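Question: for `C=[C:1]([O:7][C:2](=C)C)[NH2:9]>>C=[C:2](C)[NH2:9].C=[C:1]=[O:7]`, how high is the barrier, how long are the breaking bonds at the saddle point, and where between the two sides does the saddle point stand?

The forecaster pictured a single four-centred exchange as its first thought on seeing the structures. The drawn structures give the frame for that. In the reactant `C=[C:1]([O:7][C:2](=C)C)[NH2:9]`, C1 carries the amino nitrogen N9 and the ether oxygen O7, and O7 is bonded to C2, which carries a methyl group. In the products `C=[C:2](C)[NH2:9]` and `C=[C:1]=[O:7]`, N9 sits on C2 and O7 remains on C1. So C2-N9 forms, C2-O7 breaks, C1-N9 breaks, and C1-O7 rises to a double bond. The four reacting atoms C1, O7, C2 and N9 make up a ring of four atoms at the transition state.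

The forecaster reasoned that the lone pair of the amino group would help O7 to take up a second bond to C1, and that it would make N9 a good nucleophile toward C2. It reasoned that the methyl group would stabilise the positive character expected on C2 while the bond to oxygen loosens. The forecaster argued that a ring of four atoms would give poor orbital overlap, with a linear unit expected to emerge from a bent ether, so the barrier should be high all the same. The forecaster thought that the products would lie somewhat above the reactant, so the transition state was expected to be late. Both breaking bonds should then be stretched beyond their normal lengths, and the forecaster expected this to show in the bond from carbon to oxygen more than in the bond from carbon to nitrogen.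

Now the geometry of the saddle point. The calculation gives lengths of 1.82 Å for C2-N9 and 1.83 Å for C2-O7 and 1.47 Å for C1-N9 at the transition state. For what follows on bond orders, charges are IAO charges and bond orders are Wiberg bond orders in the IAO basis, at B3LYP-D3(BJ)/def2-SVP on the data set's geometries. The calculation finds C2-N9 with a bond order of 0.55 at the transition state, C2-O7 with a bond order of 0.47 and C1-N9 with a bond order of 0.93. The fourth bond of the ring appears as C1-O7 with a bond order of 1.23. On how far each bond has come: C2-N9 stands at 49% of its change in bond order, and C2-O7 stands at 53% of its change in bond order. For the remaining bond, C1-N9 stands at 19% of its change in bond order. Over the whole ring, the three forming and breaking bonds have made 40% of their change in bond order on average, and the calculation gives a synchronicity of 0.73 at the transition state.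

The energies need a convention: unless something else is named, an energy here is an electronic energy at B3LYP-D3/TZVP in the gas phase, and a barrier is counted from the reactant as the data set optimised it on its own. The energies are the RGD1 data set's own, at B3LYP-D3/TZVP; the set assigned the saddle point to this reaction with a trained classifier and reports no path followed from it at a DFT level; bond orders and charges are ours, at B3LYP-D3(BJ)/def2-SVP on the data set's geometries. The calculation gives a barrier of 55.3 kcal/mol in electronic energy at B3LYP-D3/TZVP in the gas phase (above the reactant as the data set optimised it on its own). Between the two sides it gives a reaction energy of 5.0 kcal/mol in electronic energy at B3LYP-D3/TZVP in the gas phase (between the molecules of the two sides, each as the data set optimised it on its own). For the back reaction it gives a 50.3 kcal/mol reverse barrier in electronic energy at B3LYP-D3/TZVP in the gas phase (above the separate products, each as the data set optimised it on its own).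

The verdicts come guess by guess. On the height of the barrier, the blind forecast of 44.0 kcal/mol for the barrier in electronic energy at B3LYP-D3/TZVP in the gas phase (above the reactant as the data set optimised it on its own) came out 11.3 kcal/mol too low. On the bond from C2 to oxygen, the blind forecast of 1.95 Å for C2-O7 at the transition state came out 0.12 Å too long, which counts as a hit. On the bond from C1 to nitrogen, the forecast of 1.85 Å for C1-N9 came out 0.38 Å too long. On the place of the saddle point between the two sides, the blind forecast that the transition state would be late does not hold: the saddle point is central.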